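`C/C=N/[CH2:8][N:6]([O-:4])[C:1]#[O+]`

Let us put the bond changes on the board. C8-C1 forms and C8-N6 breaks; those are the two events that carry the methylene group from one atom to its neighbour. The reactant is `C/C=N/[CH2:8][N:6]([O-:4])[C:1]#[O+]`. In it the methylene carbon C8 hangs on N6, and N6 also carries the negatively charged oxygen O4 and the carbon C1, which is drawn with a triple bond to a positively charged oxygen. The product is `C/C=N/[CH2:8][C:1](=O)[N:6]=[O:4]`. Now C8 sits on C1, C1 is drawn as a carbonyl carbon, and the formal charges are gone. N6-O4 rises to a double bond as drawn. The imine arm on the other side of C8 is written the same way in both structures, so we leave it alone.

C8 moves from N6 to C1, and C1 and N6 are bonded to each other throughout. At the saddle point the reacting atoms C8, N6 and C1 form a ring of three atoms.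

What do we want to know? How high is the climb to that saddle point? What does the step give back at the product end? And how much does the answer move when we keep the optimised structures and change only the level at which their energies are evaluated?

Before any energy goes on the board we fix our convention: the level is B3LYP-D3(BJ)/def2-SVP in the gas phase and the energies are given in electronic energy, unless something else is named; a barrier is counted from the minimum at the reactant end of the path.

We begin with the geometry's own level, where the calculation finds a barrier in electronic energy above the minimum at the reactant end of the path at B3LYP-D3(BJ)/def2-SVP in the gas phase that comes to 20.8 kcal/mol. For the two ends of the path we write down a reaction energy in electronic energy between the minima at the two ends of the path at B3LYP-D3(BJ)/def2-SVP in the gas phase that comes to -11.4 kcal/mol.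

Next we go to the neighbouring level by name and re-evaluate the energies there. The saddle point now comes with a barrier in electronic energy above the minimum at the reactant end of the path at B3LYP/def2-SVP//B3LYP-D3(BJ)/def2-SVP in the gas phase that comes to 21.8 kcal/mol. As for the shift, set against B3LYP-D3(BJ)/def2-SVP, B3LYP/def2-SVP//B3LYP-D3(BJ)/def2-SVP moves the barrier, counted from the minimum at the reactant end of the path, by 1.0 kcal/mol, which counts as about the same, both in electronic energy in the gas phase. Between reactant and product we get a reaction energy in electronic energy between the minima at the two ends of the path at B3LYP/def2-SVP//B3LYP-D3(BJ)/def2-SVP in the gas phase that comes to -10.5 kcal/mol.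

One level remains, again as single points on the same set of optimised structures. Here we obtain a barrier in electronic energy above the minimum at the reactant end of the path at ωB97M-V/def2-TZVP//B3LYP-D3(BJ)/def2-SVP in the gas phase that comes to 30.8 kcal/mol. The accompanying value for the whole step is a reaction energy in electronic energy between the minima at the two ends of the path at ωB97M-V/def2-TZVP//B3LYP-D3(BJ)/def2-SVP in the gas phase that comes to -14.3 kcal/mol. And for the comparison that we asked about at the start, set against B3LYP-D3(BJ)/def2-SVP, ωB97M-V/def2-TZVP//B3LYP-D3(BJ)/def2-SVP raises the barrier, counted from the minimum at the reactant end of the path, by 10.0 kcal/mol, both in electronic energy in the gas phase.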